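Look first at the two alkenes, `FC(F)(F)[C:3]1=[CH:4]CCCC1` and `CC[C:3]1=[CH:4]CCCC1`. Each is a six-membered ring, and the ring carbon C3 of the double bond bears a trifluoromethyl group in the one and an ethyl group in the other. Each meets the same partner, `C#[N+][CH2-]`, and the labelled reaction of the trifluoromethyl member is `[CH:1]#[N+:9][CH2-:7].FC(F)(F)[C:3]1=[CH:4]CCCC1>>FC(F)(F)[C@@:3]12CCCC[C@@H:4]1[CH:1]=[N:9][CH2:7]2`. Two bonds form, C7-C3 and C1-C4, while C4-C3 drops to a single bond and C1-N9 drops from a triple to a double bond. The varied group therefore stands directly on a reacting atom, and C4 next to it carries a hydrogen.

What should the group on C3 do to the barrier? From the structures one would expect the partner to act as a strong nucleophile that seeks an alkene with a low empty orbital. The forecaster reasoned that the ethyl group would push electron density into the double bond and raise that orbital. The forecaster reasoned that the trifluoromethyl group would pull density away and lower it. It judged that this pull should outweigh the size of the group at C3. The forecaster concluded that the trifluoromethyl member would have the lower barrier and named a size for the gap.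

The setting, unless another is named: electronic energy, ωB97M-V/def2-TZVP//B3LYP-D3(BJ)/def2-SVP, the gas phase, with a barrier measured from the separated molecules. The blind forecast that the trifluoromethyl member would have the lower barrier holds: the barrier in electronic energy above the separated molecules at ωB97M-V/def2-TZVP//B3LYP-D3(BJ)/def2-SVP in the gas phase for the trifluoromethyl member, 8.5 kcal/mol, is lower than that for the ethyl member, 13.1 kcal/mol. On the size of the gap, the blind forecast of 3.0 kcal/mol for the gap by which the trifluoromethyl member would lie below the other, both barriers taken in electronic energy above the separated molecules at ωB97M-V/def2-TZVP//B3LYP-D3(BJ)/def2-SVP in the gas phase, came out 1.6 kcal/mol too small, which counts as a hit. Across the pair, the barrier in electronic energy above the separated molecules at ωB97M-V/def2-TZVP//B3LYP-D3(BJ)/def2-SVP in the gas phase of the ethyl member lies 4.6 kcal/mol above that of the trifluoromethyl member.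

What do the two transition states look like? The charges are IAO charges and the bond orders are of Wiberg's kind, in the IAO basis, at B3LYP-D3(BJ)/def2-SVP. The transition state is early in both members. The two members are about the same in the share of its change in bond order that C1-C4 has made, the share of its change in bond order that C7-C3 has made and the charge on C7, all at the transition state. For the ethyl member alone, C7-C3 and C1-C4 are about equally far along at the transition state of the ethyl member.

Where do the charges differ? At C3, the atom that bears the varied group, the charge on C3 at the transition state of the ethyl member, -0.02 e, is more positive than that at the transition state of the trifluoromethyl member, -0.11 e. At its neighbour, the charge on C4 at the transition state of the ethyl member, -0.16 e, is more negative than that at the transition state of the trifluoromethyl member, -0.13 e. At the other end of the forming ring bond, the trifluoromethyl member has C1 with a charge of -0.10 e at the transition state of the trifluoromethyl member, and the ethyl member has C1 with a charge of -0.12 e at the transition state of the ethyl member.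

Where does the step end? The reaction energy in electronic energy between the separate, relaxed molecules of the two sides at ωB97M-V/def2-TZVP//B3LYP-D3(BJ)/def2-SVP in the gas phase for the trifluoromethyl member, -75.3 kcal/mol, is lower than that for the ethyl member, -73.2 kcal/mol.

And what do the barriers look like at the level of the geometries? The barrier in electronic energy above the separated molecules at B3LYP-D3(BJ)/def2-SVP in the gas phase for the trifluoromethyl member, 5.5 kcal/mol, is lower than that for the ethyl member, 10.1 kcal/mol.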